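In `[CH3:7][OH:5].COC[C:4](C1CCCC1)=[O:8]>>[CH2:7]=[O:5].COC[C@@H:4](C1CCCC1)[OH:8]`, the carbonyl carbon C4 of the ketone carries a cyclopentyl group and a methoxymethyl group, and it has no hydrogen of its own. The carbonyl oxygen O8 is bonded to C4 alone. The partner is methanol: C7 bears three hydrogens, H7 among them, and O5 bears the hydroxyl hydrogen H5. As drawn, from left to right, this step is an uncatalysed transfer of two hydrogens from an alcohol to a carbonyl group.

When I read a scheme like this, I sort the spectators from the atoms that do the work. The ketone is `COC[C:4](=[O:8])C1CCCC1`. The cyclopentyl group is a saturated ring of five carbons. The ether oxygen of the methoxymethyl group stands two bonds away from C4. Neither group changes a bond in this step. Both reactants carry no formal charge, and no third species stands in the drawn reaction.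

The work falls on four atoms and two hydrogens. Two bonds form and two break. H7 is the hydrogen that travels between the two carbons: H7-C7 breaks and H7-C4 forms. H5 travels between the two oxygens: O5-H5 breaks and H5-O8 forms. C7-O5 rises to a double bond, and C4-O8 drops to a single bond.

Methanol ends as formaldehyde, `[CH2:7]=[O:5]`, with two hydrogens left on C7. The ketone ends as the secondary alcohol `COC[C@H:4]([OH:8])C1CCCC1`: C4 now bears the former H7 and a hydroxyl group beside its two original groups, four different groups in all, and the product is drawn with one configuration at this new stereocentre.

Barriers from the separated molecules, in electronic energy, in the gas phase, on geometries optimised at B3LYP-D3(BJ)/def2-SVP. At B3LYP/def2-SVP this step's barrier is 25.9 kcal/mol, at B3LYP-D3(BJ)/def2-SVP 20.7 kcal/mol: a move by -5.2 kcal/mol. For that change the class's median is -4.9 kcal/mol over 123 steps computed alike; eight of ten lie between -6.3 kcal/mol and -3.9 kcal/mol; this step lies inside that span. A next step of this class computed alike: its barrier at B3LYP/def2-SVP plus the class's median, give or take 1.4 kcal/mol, is what to expect at B3LYP-D3(BJ)/def2-SVP: it held in eight of ten or more of these steps. This step's own sum, 21.0 kcal/mol, misses its barrier at B3LYP-D3(BJ)/def2-SVP by 0.3 kcal/mol: within the allowance; taken as it is, the barrier at B3LYP/def2-SVP misses that at B3LYP-D3(BJ)/def2-SVP by 5.2 kcal/mol; this step is one of the 123 steps counted. This step's barrier is better taken from ωB97M-V/def2-TZVP, which on the same geometries gives 30.0 kcal/mol.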